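In `C[C:4](=[CH:6]/[CH3:5])/[CH:9]=[CH:1]/F>>C/[C:4]([CH:6]=[CH2:5])=[CH:9]/[CH2:1]F`, the bond H5-C1 forms. The bond H5-C5 breaks. In the reactant, H5 is one of the three hydrogens on C5, a methyl carbon attached to C6. C1 is the carbon that bears the fluorine. The five carbons C5, C6, C4, C9 and C1 make one chain, and H5 passes from one end of it to the other.

What must the carbon skeleton do meanwhile? C5-C6 rises to a double bond. C4-C9 rises to a double bond. C6-C4 drops to a single bond, and C9-C1 drops to a single bond. The methyl group on C4 and the fluorine stay on their carbons throughout. As drawn, from left to right, this step is a [1,5]-sigmatropic hydrogen shift.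

What does this shift cost at the level where the structures were found? The saddle point and the minima on both sides were optimised at B3LYP-D3(BJ)/def2-SVP in the gas phase. Unless the sentence names something else, read every energy as electronic energy at B3LYP-D3(BJ)/def2-SVP in the gas phase and every barrier as measured from the reactant at its lowest located minimum. For this step the calculation finds a barrier that comes to 36.2 kcal/mol above the reactant at its lowest located minimum, in electronic energy at B3LYP-D3(BJ)/def2-SVP in the gas phase. The two ends of the step are separated by a 4.9 kcal/mol reaction energy between the reactant and the product, each at its lowest located minimum, in electronic energy at B3LYP-D3(BJ)/def2-SVP in the gas phase.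

What becomes of these two numbers when the structures stay as they are and the energy alone is taken anew? Every other level here is a single point on those structures, so each one can be asked the same two questions.

Take ωB97X-D/def2-SVP next, which keeps the basis set and changes the functional. For this saddle point it yields a barrier that comes to 38.1 kcal/mol above the reactant at its lowest located minimum, in electronic energy at ωB97X-D/def2-SVP//B3LYP-D3(BJ)/def2-SVP in the gas phase. The step then carries a 5.1 kcal/mol reaction energy between the reactant and the product, each at its lowest located minimum, in electronic energy at ωB97X-D/def2-SVP//B3LYP-D3(BJ)/def2-SVP in the gas phase. Going from B3LYP-D3(BJ)/def2-SVP to ωB97X-D/def2-SVP//B3LYP-D3(BJ)/def2-SVP, in electronic energy in the gas phase, raises the barrier, counted from the reactant at its lowest located minimum, by 1.9 kcal/mol.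

Two levels remain, which share one functional and differ in basis set. What does M06-2X/6-31G(d) say? It assigns the step a barrier that comes to 39.8 kcal/mol above the reactant at its lowest located minimum, in electronic energy at M06-2X/6-31G(d)//B3LYP-D3(BJ)/def2-SVP in the gas phase. The two ends are then separated by a 4.7 kcal/mol reaction energy between the reactant and the product, each at its lowest located minimum, in electronic energy at M06-2X/6-31G(d)//B3LYP-D3(BJ)/def2-SVP in the gas phase. Going from B3LYP-D3(BJ)/def2-SVP to M06-2X/6-31G(d)//B3LYP-D3(BJ)/def2-SVP, in electronic energy in the gas phase, raises the barrier, counted from the reactant at its lowest located minimum, by 3.6 kcal/mol.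

And M06-2X/6-311+G(d,p), the other basis set with that functional? The same structures now yield a barrier that comes to 38.8 kcal/mol above the reactant at its lowest located minimum, in electronic energy at M06-2X/6-311+G(d,p)//B3LYP-D3(BJ)/def2-SVP in the gas phase. Beside it stands a 3.3 kcal/mol reaction energy between the reactant and the product, each at its lowest located minimum, in electronic energy at M06-2X/6-311+G(d,p)//B3LYP-D3(BJ)/def2-SVP in the gas phase. Going from B3LYP-D3(BJ)/def2-SVP to M06-2X/6-311+G(d,p)//B3LYP-D3(BJ)/def2-SVP, in electronic energy in the gas phase, raises the barrier, counted from the reactant at its lowest located minimum, by 2.6 kcal/mol.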